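On seeing the two reactants, the forecaster pictured a four-centre exchange on the imine double bond. It reasoned that a saturated alkyl carbon would be handed from one nitrogen to the other inside a small ring, with no hydrogen moving. The structures as drawn are `C[NH:7][CH2:1]C` and `CC[N:3]=[CH2:5]`, and the product is `CC[N:3]([CH2:5][NH:7]C)[CH2:1]C`. Between reactants and product, N7-C5 forms, C1-N3 forms and C1-N7 breaks. The reacting atoms C1, N7, C5 and N3 make a ring of four atoms at the transition state. In the product N3 carries two ethyl groups, and the methylene carbon C5 joins N3 to N7.

The forecaster judged the transfer of C1 to be the difficult part. It pictured C1 between the two nitrogens, flattened as in a displacement at saturated carbon. It argued that the small ring would force the attacking and the departing nitrogen to meet that carbon at an angle far from linear. It reasoned further that N7 would have to donate into C5 while giving up C1. The alkyl groups on the nitrogens were expected to help the attack of N7 on C5, but the forecaster thought that this help would not offset the cost of the ring. A barrier above that of a comparable hydrogen transfer was therefore expected.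

On the position of the transition state, the forecaster reasoned from a count of bonds. A double bond and a single bond would become three single bonds, so the forecaster expected a reaction close to thermoneutral or mildly exothermic. It concluded that the transition state should therefore be central. On the lengths, the forecaster argued that nitrogen should add readily to an imine carbon, so that the new bond to C5 should be the more advanced one. The two bonds of C1 to the nitrogens were expected to be long and roughly symmetric.

The geometry comes next. The saddle point shows 1.51 Å for N7-C5 and 2.34 Å for C1-N3 and 2.11 Å for C1-N7 at the transition state. For the two forming bonds, N7-C5 at the transition state, 1.51 Å, is shorter than C1-N3, 2.34 Å. For what each contact is worth as a bond, a definition is needed: charges are IAO charges and bond orders are Wiberg bond orders in the IAO basis, at B3LYP-D3(BJ)/def2-SVP on the data set's geometries. The calculation gives an N7-C5 bond order of 0.89 at the transition state and a C1-N3 bond order of 0.40. The breaking bond has a C1-N7 bond order of 0.42, and the former double bond shows a C5-N3 bond order of 1.14. As shares of each bond's change: N7-C5 stands at 89% of its change in bond order, C1-N3 stands at 40% of its change in bond order, and C1-N7 stands at 59% of its change in bond order. Averaged over the ring, the three forming and breaking bonds have made 63% of their change in bond order on average. The calculation also gives a synchronicity of 0.79 at the transition state. The charges at the two nitrogens are N3 with a charge of -0.50 e at the transition state and N7 with a charge of -0.27 e.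

The question of height remains, and it needs a convention: what follows is electronic energy at B3LYP-D3/TZVP in the gas phase wherever nothing else is named, with each barrier counted from the separate reactants, each as the data set optimised it on its own. The energies are the RGD1 data set's own, at B3LYP-D3/TZVP; the set assigned the saddle point to this reaction with a trained classifier and reports no path followed from it at a DFT level; bond orders and charges are ours, at B3LYP-D3(BJ)/def2-SVP on the data set's geometries. For the forward direction the calculation gives a barrier in electronic energy at B3LYP-D3/TZVP in the gas phase (above the separate reactants, each as the data set optimised it on its own) that comes to 70.0 kcal/mol. For the balance of the two sides it gives a reaction energy in electronic energy at B3LYP-D3/TZVP in the gas phase (between the molecules of the two sides, each as the data set optimised it on its own) that comes to -12.8 kcal/mol. For the way back it gives a reverse barrier in electronic energy at B3LYP-D3/TZVP in the gas phase (above the product as the data set optimised it on its own) that comes to 82.8 kcal/mol.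

The verdicts can now be taken item by item. On the barrier: the blind forecast of 45.0 kcal/mol for the barrier in electronic energy at B3LYP-D3/TZVP in the gas phase (above the separate reactants, each as the data set optimised it on its own) was 25.0 kcal/mol too low. On the position of the saddle point: the blind forecast that the transition state would be central does not hold: the saddle point is late. On the bond from the amine nitrogen to the imine carbon: the blind forecast of 1.75 Å for N7-C5 at the transition state was 0.24 Å too long. On the bond from the ethyl carbon to the imine nitrogen: the forecast of 2.10 Å for C1-N3 was 0.24 Å too short.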